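How high is the barrier of `O=[C:2]1[CH2:3][C:5](c2ccccc2Cl)=[C:8](C(F)(F)F)[CH2:4][O:6]1>>O=[C:2]=[O:6].FC(F)(F)[C:8]([C:5](c1ccccc1Cl)=[CH2:3])=[CH2:4]`, and how much does that figure depend on what surrounds the molecule?

Let us start with what the drawing tells us, before any energy comes in. The ring has six atoms: C2, C3, C5, C8, C4 and O6. C2 is the carbonyl carbon of a cyclic ester, with one oxygen double-bonded outside the ring and O6 as the ring oxygen. Next to C2 stands C3, a methylene group that links it to C5. O6 is bonded to C4, a second methylene group, and C4 is bonded to C8. C5 and C8 share the carbon-carbon double bond of this ring. C5 bears a phenyl ring with a chlorine atom on the carbon next to the point of attachment, and C8 bears the trifluoromethyl group.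

Now compare the two sides of the arrow. The products are carbon dioxide, `O=[C:2]=[O:6]`, and the diene `[CH2:3]=[C:5]([C:8](=[CH2:4])C(F)(F)F)c1ccccc1Cl`, so the ring comes apart into two molecules. Two bonds break: C3-C2 and C4-O6. The fragment that leaves holds C2, O6 and the carbonyl oxygen, and O6-C2 rises to a double bond. In the other fragment C3-C5 rises to a double bond, C8-C4 rises to a double bond, and C5-C8 drops to a single bond. C3 and C4 become the two methylene ends of the diene, with the chlorophenyl group on C5 and the trifluoromethyl group on C8. Every bond that changes lies in the ring. The question now is how high the saddle point between these two sides stands.

Energies are electronic, at B3LYP-D3(BJ)/def2-SVP; the barrier is counted from the minimum at the reactant end of the path; each number in a solvent rests on single points at the gas-phase geometries and is set against the gas phase; 0.5 kcal/mol or less counts as about the same. The calculation gives this step a barrier of 40.6 kcal/mol in the gas phase. In the conductor-like model acetonitrile lowers the barrier by 1.1 kcal/mol and toluene lowers it by 0.5 kcal/mol: the second counts as about the same as in the gas phase. In SMD acetonitrile lowers the barrier by 0.6 kcal/mol and toluene raises it by 0.1 kcal/mol: the second counts as about the same as in the gas phase. Between the conductor-like model and SMD the barrier differs most for toluene: by 0.6 kcal/mol, SMD's being the higher. Charges are IAO charges. The labelled atoms are the ring atoms C2, C3, C4, C5, C8 and O6 as drawn, where C3-C2 and C4-O6 break, C3-C5, C8-C4 and O6-C2 rise to double bonds, and C5-C8 drops to a single bond. At the transition state the labelled atoms bear 0.23 e more charge, signs aside, than at the reactant end of the path. In every 100 of the 2,962 steps computed alike whose labelled atoms bear over 0.10 e more charge, signs aside, at the transition state, acetonitrile in the conductor-like model lowers the barrier in 71, raises it in 9 and leaves it about the same in 20: this step belongs to the 71 with the lower barrier; in SMD acetonitrile lowers this step's barrier.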